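What happens in the step `CS[C:3](=[S:9])[O:4][C@@H:7]1CC[CH2:2]1>>CS[C:3]([SH:9])=[O:4].C1C[CH:2]=[CH:7]1`, and what barrier does it carry?

On C7 of the four-membered carbon ring of `CS[C:3](=[S:9])[O:4][CH:7]1CC[CH2:2]1` sits O4, which links the ring to C3; C3 also bears a double bond to S9 and a methylthio group. Next to C7 in the ring stands C2, a methylene carbon bearing H2. As drawn, from left to right, this step is a Chugaev elimination. The C7-O4 and C2-H2 bonds break and the H2-S9 bond forms. At the saddle point H2, S9, C3, O4, C7 and C2 form a ring of six atoms. C2-C7 rises to a double bond, which gives the cyclobutene `[CH:2]1=[CH:7]CC1`. O4-C3 rises to a double bond and C3-S9 drops to a single bond, which gives `CS[C:3](=[O:4])[SH:9]`, with S9 now bearing the former H2.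

Counted from the reactant at its lowest located minimum: electronic energies, gas phase, geometries from B3LYP-D3(BJ)/def2-SVP throughout. 46.7 kcal/mol at M06-2X/def2-TZVP, 45.0 kcal/mol at ωB97M-V/def2-TZVP: this step's barrier moves by -1.7 kcal/mol between the two. The class's own record, 105 steps computed alike: a median move of -1.6 kcal/mol, eight of ten from -2.0 kcal/mol to -1.1 kcal/mol: this step lies inside that span. For a next step of this class computed alike, add the class's median to its barrier at M06-2X/def2-TZVP and allow 0.5 kcal/mol either way for the barrier at ωB97M-V/def2-TZVP: in the class itself that held for eight of ten or more of the steps. If nothing is added, this step's barrier at M06-2X/def2-TZVP is 1.7 kcal/mol off the one at ωB97M-V/def2-TZVP; adding the median gives 45.1 kcal/mol and leaves 0.1 kcal/mol: within the allowance. This step belongs to the 105 steps counted.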